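`C1CC1[N+:4](=[CH2:6])[O-:3].N#C/[CH:9]=[CH:7]/C#N`

How much can a group that stays outside the new bonds change the climb to the transition state of a ring closure?

Start with what all four members share. One molecule brings the chain C6, N4, O3, with a double bond between C6 and N4, a formal positive charge on N4 and a formal negative charge on O3. The other is an alkene with a cyano group on each of C7 and C9. For the cyclopropyl member the reaction is drawn as `C1CC1[N+:4](=[CH2:6])[O-:3].N#C/[CH:9]=[CH:7]/C#N>>N#C[C@H:9]1[CH2:6][N:4](C2CC2)[O:3][C@@H:7]1C#N`. Two bonds form, C6-C9 and O3-C7, and at the transition state the reacting atoms form a ring of five atoms. C6-N4 drops to a single bond, and C9-C7 drops to a single bond.

What differs between the members? Only the group on N4, the middle atom of the reacting chain. The four molecules are `C=[N+]([O-])C1CC1` with the cyclopropyl group, `C=CC[N+](=C)[O-]` with the allyl group, `C=[N+]([O-])CC` with the ethyl group and `C=[N+]([O-])C(C)(C)C` with the tert-butyl group. The alkene stays the same throughout.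

How do these groups pair up as drawn? Look at the carbon bonded to N4. In the allyl and ethyl members it is a methylene carbon bonded to one other carbon, and in the allyl group a carbon-carbon double bond stands next to it. In the cyclopropyl member this carbon is bonded to two other carbons in a ring of three. In the tert-butyl member it bears three methyl groups.

How high is the climb for each? The level is ωB97M-V/def2-TZVP//B3LYP-D3(BJ)/def2-SVP in the gas phase, the energies are given in electronic energy and a barrier is counted from the separated molecules, unless something else is named. Setting one member of each pair side by side, the barrier in electronic energy above the separated molecules at ωB97M-V/def2-TZVP//B3LYP-D3(BJ)/def2-SVP in the gas phase for the allyl member, 4.6 kcal/mol, is lower than that for the cyclopropyl member, 7.4 kcal/mol. The other two, again one from each pair, come next: the barrier in electronic energy above the separated molecules at ωB97M-V/def2-TZVP//B3LYP-D3(BJ)/def2-SVP in the gas phase for the ethyl member, 6.1 kcal/mol, and that for the tert-butyl member, 5.5 kcal/mol, are about the same. Over all four, the calculation spans a range of 2.8 kcal/mol between the lowest and the highest value of the barrier in electronic energy above the separated molecules at ωB97M-V/def2-TZVP//B3LYP-D3(BJ)/def2-SVP in the gas phase in the series.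

Does the reaction energy change from member to member along with these barriers? In rising order of the reaction energy in electronic energy between the separate, relaxed molecules of the two sides at ωB97M-V/def2-TZVP//B3LYP-D3(BJ)/def2-SVP in the gas phase: the allyl member, -32.5 kcal/mol, and the cyclopropyl member, -32.2 kcal/mol, and the tert-butyl member, -32.0 kcal/mol, and the ethyl member, -31.6 kcal/mol, about the same.

How long are the two new bonds at the transition state? In rising order of the length of C6-C9 at the transition state: the cyclopropyl member, 2.03 Å; the tert-butyl member, 2.08 Å; the allyl member, 2.13 Å, and the ethyl member, 2.14 Å, about the same. The other new bond comes next: in rising order of the length of O3-C7 at the transition state: the allyl member, 2.01 Å, and the ethyl member, 2.01 Å, and the tert-butyl member, 2.01 Å, about the same; the cyclopropyl member, 2.08 Å.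

How evenly do the bonds change in each member? The measures behind this question need a definition: the bond orders are of Wiberg's kind, in the IAO basis and the charges are IAO charges, at B3LYP-D3(BJ)/def2-SVP. In rising order of the synchronicity at the transition state: the cyclopropyl member, 0.84; the tert-butyl member, 0.91, and the allyl member, 0.95, and the ethyl member, 0.95, about the same.

How far have the forming bonds come at that point? For one pair of members, on average the two forming bonds stand at 44% of their change in bond order at the transition state of the cyclopropyl member, and on average the two forming bonds stand at 44% of their change in bond order at the transition state of the tert-butyl member. For the other pair, on average the two forming bonds stand at 41% of their change in bond order at the transition state of the allyl member, and on average the two forming bonds stand at 41% of their change in bond order at the transition state of the ethyl member.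

What charge does O3 carry at the saddle point? The calculation has -0.38 e on O3 at the transition state of the cyclopropyl member and -0.37 e on O3 at the transition state of the allyl member. Beside these stand -0.37 e on O3 at the transition state of the ethyl member and -0.36 e on O3 at the transition state of the tert-butyl member.

And where on the path does the saddle point stand? The transition state is central in all four members.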